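Two bonds have to be made in `C/[N+:6]([CH2-:5])=[CH:1]/c1ccc([N+](=O)[O-])cc1.Br[C:2]#[CH:8]>>C[N:6]1[CH2:5][CH:8]=[C:2](Br)[C@@H:1]1c1ccc([N+](=O)[O-])cc1`, C1-C2 and C5-C8, and none is drawn as breaking. C1-N6 drops from a double to a single bond, and C2-C8, a triple bond in `C#CBr`, drops to a double bond in the same step. What does the drawing of the other molecule tell? In `C/[N+:6]([CH2-:5])=[CH:1]/c1ccc([N+](=O)[O-])cc1`, C5 and C1 both hang on N6, which carries a methyl group and the formal positive charge. C5 is a methylene end with the formal negative charge, and C1 bears the nitrophenyl ring. Whichever way the two molecules meet, the product holds a five-membered ring with one nitrogen in it.

The difficulty lies in the triple bond, whose two ends are different: C2 carries the bromine and C8 a hydrogen. That opens a fork. On the substituted carbon at substituted carbon path the new bonds are C1-C2 and C5-C8, and the product is `CN1CC=C(Br)[C@@H]1c1ccc([N+](=O)[O-])cc1`. The rival is drawn as `C/[N+:6]([CH2-:5])=[CH:1]/c1ccc([N+](=O)[O-])cc1.Br[C:2]#[CH:8]>>C[N:6]1[CH2:5][C:2](Br)=[CH:8][C@@H:1]1c1ccc([N+](=O)[O-])cc1`: on the substituted carbon at unsubstituted carbon path the new bonds are C1-C8 and C5-C2, and the product is `CN1CC(Br)=C[C@@H]1c1ccc([N+](=O)[O-])cc1`.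

Before anything is said of these paths, some things must be known. Where on its way does each transition state stand? How high is each barrier from the common zero? Can the calculation tell the two barriers apart at all?

Position along a path needs defined terms, and here by bond order is meant the Wiberg bond order in the IAO basis, by charge the IAO charge, at B3LYP-D3(BJ)/def2-SVP. On position itself, the transition state is early in both paths.

Now to the energies: unless something else is named, an energy here is an electronic energy at ωB97M-V/def2-TZVP on geometries from B3LYP-D3(BJ)/def2-SVP in the gas phase and a barrier is counted from the separated molecules. The calculation has it that the barrier in electronic energy above the separated molecules at ωB97M-V/def2-TZVP//B3LYP-D3(BJ)/def2-SVP in the gas phase on the substituted carbon at substituted carbon path, 1.4 kcal/mol, and that on the substituted carbon at unsubstituted carbon path, 1.5 kcal/mol, are about the same. Can a difference of that kind carry any weight? Stated directly, the barrier in electronic energy above the separated molecules at ωB97M-V/def2-TZVP//B3LYP-D3(BJ)/def2-SVP in the gas phase of the substituted carbon at unsubstituted carbon path and that of the substituted carbon at substituted carbon path lie 0.1 kcal/mol apart, which counts as about the same. Is there a verdict to give? In the computed energies, the substituted carbon at substituted carbon path and the substituted carbon at unsubstituted carbon path lie too close to name a winner.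

A sceptic then looks at the saddle points themselves. Taking the forming bonds and the two ends of the first molecule, the two paths are about the same in the mean share of their change in bond order that the two forming bonds have made, the charge on C1, the charge on C5 and the synchronicity, all at the transition state. What remains to compare? The carbons of the former triple bond do, and they trade places between the paths. The substituted carbon at substituted carbon path shows a charge of -0.20 e on C2 at the transition state of the substituted carbon at substituted carbon path and a charge of -0.25 e on C8. The substituted carbon at unsubstituted carbon path shows a charge of -0.20 e on C2 at the transition state of the substituted carbon at unsubstituted carbon path and a charge of -0.24 e on C8.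

Do the products separate the paths? For the two ends of the reaction, the reaction energy in electronic energy between the separate, relaxed molecules of the two sides at ωB97M-V/def2-TZVP//B3LYP-D3(BJ)/def2-SVP in the gas phase on the substituted carbon at substituted carbon path, -90.5 kcal/mol, and that on the substituted carbon at unsubstituted carbon path, -90.2 kcal/mol, are about the same. One last doubt concerns the method that supplied the geometries: what does it give for the same two barriers? The computed result is that the barrier in electronic energy above the separated molecules at B3LYP-D3(BJ)/def2-SVP in the gas phase on the substituted carbon at substituted carbon path, -0.8 kcal/mol, and that on the substituted carbon at unsubstituted carbon path, -0.4 kcal/mol, are about the same.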